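Bonds to make and break in `CC(C)(C)O[C:3](/[CH:4]=[CH:5]\[CH:8]=[CH:6]\C)=[C:9]=O>>CC(C)(C)O[C:3]1=[CH:4][CH:5]=[CH:8][C@@H:6](C)[C:9]1=O`: C9-C6 is the one to make, none breaks outright, and the other five bonds that change do so in order only. As drawn, from left to right, this step is a six-electron ring closure of a dienylketene to a cyclohexa-2,4-dienone.

Reactant, then. The open carbon chain runs C9, C3, C4, C5, C8, C6. C9 is the ketene carbon that carries the oxygen, with a double bond to that oxygen and a second double bond to C3. C3 is the other ketene carbon; it bears the tert-butoxy group through the ether oxygen and has a single bond to C4. Along the chain, C4 and C5 share a double bond, C5 and C8 a single bond, and C8 and C6 a double bond. C4, C5 and C8 each carry one hydrogen. C6, the far end of the chain, carries one hydrogen and a methyl group. As drawn, C3 and C8 stand cis across the double bond between C4 and C5, and C5 and the methyl group stand trans across the double bond between C8 and C6.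

Now the changes. C9-C6 is the new bond, and it closes the ring. C3-C4 rises to a double bond, and so does C5-C8. C9-C3 drops to a single bond, as do C4-C5 and C8-C6.

New in the product is a six-membered carbon ring. C9 is now a ring ketone carbon, and C6 is now a stereocentre bearing its hydrogen and methyl group.

Both barriers are electronic energies in the gas phase, counted from the reactant at its lowest located minimum, on geometries from B3LYP-D3(BJ)/def2-SVP. At B3LYP-D3(BJ)/def2-SVP this step's barrier is 5.3 kcal/mol, at ωB97M-V/def2-TZVP 8.1 kcal/mol: a move by +2.8 kcal/mol. The 66 steps of its class computed alike show +2.7 kcal/mol in the median for that change, eight of ten between +2.2 kcal/mol and +3.2 kcal/mol: this step lies inside that span. The barrier at B3LYP-D3(BJ)/def2-SVP with the class's median added came within 0.5 kcal/mol of the barrier at ωB97M-V/def2-TZVP in eight of ten or more of these steps: allow for as much on a next step of the class. For this step too the sum came within the allowance: 8.0 kcal/mol, 0.1 kcal/mol from its barrier at ωB97M-V/def2-TZVP; with nothing added the two barriers lie 2.8 kcal/mol apart; this step is itself among the 66 steps counted.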